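Which bonds change in the step `C[C:9](=[O:1])[N:8](C(F)(F)F)[Si:4](C)(C)C>>C/[C:9]([O:1][Si:4](C)(C)C)=[N:8]\C(F)(F)F`, and how high is the barrier to it?

The bond Si4-O1 has to be made and the bond Si4-N8 has to be broken. These are the only two connections between atoms that appear or vanish. In the reactant, C9 carries a methyl group, a double bond to O1 and a single bond to N8, which makes it the carbonyl carbon of an amide. N8 has three neighbours: C9, the carbon of a trifluoromethyl group, and Si4. Si4 carries three methyl groups, and its fourth bond goes to N8. O1 has one neighbour, C9. N8 and O1 are both bonded to C9, so the trimethylsilyl group passes between two atoms that share a neighbour.

On the product side, Si4 sits on O1, which has two neighbours, C9 and Si4. N8 also has two neighbours, C9 and the trifluoromethyl carbon. The drawn structures therefore also demand a change in the double bond: N8-C9 rises to a double bond, and C9-O1 drops to a single bond. The methyl group stays on C9, the trifluoromethyl group stays on N8, and the three methyl groups stay on Si4. The product is an imidate, drawn with the methyl group on C9 and the trifluoromethyl group on N8 on the same side of the N8-C9 double bond. Reactant and product are isomers, and the step involves one molecule, so it is a single transfer of Si4 from N8 to O1. The question that the structures leave open is the height of the barrier to this transfer.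

No structure was relaxed in a solvent: each number there rests on single points at the gas-phase geometries and is set against the gas phase; energies are electronic, at B3LYP-D3(BJ)/def2-SVP, the barrier counted from the minimum at the reactant end of the path; 0.5 kcal/mol or less counts as about the same. For the transfer of Si4 from N8 to O1, the calculation finds a barrier of 15.3 kcal/mol in the gas phase. With the conductor-like model, acetonitrile raises the barrier by 0.4 kcal/mol; toluene raises it by 0.2 kcal/mol: both count as about the same as in the gas phase. With SMD, acetonitrile raises the barrier by 0.1 kcal/mol; toluene raises it by 0.1 kcal/mol: both count as about the same as in the gas phase. For each solvent the two continuum models, the conductor-like one and SMD, give barriers within 0.5 kcal/mol of each other. Charges are IAO charges. The labelled atoms are, as drawn, the silicon Si4, the amide nitrogen N8, the carbonyl carbon C9 and the carbonyl oxygen O1, and the bonds that change at them are Si4-O1, which forms, Si4-N8, which breaks, N8-C9, which rises to a double bond, and C9-O1, which drops to a single bond. Signs aside, the labelled atoms bear about as much charge at the transition state as at the reactant end of the path. Take 100 steps computed alike whose labelled atoms bear about as much charge, signs aside, at the transition state: acetonitrile in the conductor-like model lowers the barrier in 51 of them, leaves it about the same in 33 and raises it in 16; this step is among the 33 with about the same barrier; in SMD acetonitrile leaves this step's barrier about the same.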